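In `[H]/[C-:9]=[NH+:7]/CN.O[CH3:2]>>NC[NH:7][CH2:9][CH2:2]O`, N7 bears an aminomethyl group and C2 bears a hydroxyl group. Sorted by what happens to the bonds, this step stands with steps that start from two molecules, from a public data set, recomputed at one level, in which likewise a carbon-carbon bond forms, a carbon-hydrogen bond forms, a carbon-hydrogen bond breaks and a carbon-nitrogen double bond becomes a single bond. The class takes in which changing bonds share an atom and leaves out all else in a structure; in size the members go up to 10 non-hydrogen atoms. One molecule, `[H]/[C-:9]=[NH+:7]/CN`, has formal charges on neighbouring atoms: C9 is negative, N7 is positive, and a double bond joins them. Each of these two atoms also bears one hydrogen, and the methylene carbon on N7 carries an amino group. The other molecule is methanol, `O[CH3:2]`, whose carbon C2 holds three hydrogens, among them H2. The step joins the two carbons, and C2-C9 forms. H2 changes carbon: C2-H2 breaks and C9-H2 forms. C9-N7 drops to a single bond. Three of the four bond changes meet at C9. At the saddle point, C2, C9 and H2 form a three-membered ring, and N7 lies outside it. The product, `NC[NH:7][CH2:9][CH2:2]O`, is uncharged as drawn and has a two-carbon chain that it owes to the step: C9 now bears two hydrogens, the former H2 among them, along with C2 and N7; C2 bears two hydrogens, the hydroxyl group and C9; N7 bears one hydrogen, C9 and the aminomethyl group. The two barriers told here count from the separated molecules; in this class two molecules meet at the saddle point; all at B3LYP-D3(BJ)/def2-SVP, geometries and harmonic frequencies too, as ideal gases at 298.15 K and 1 atm each. A free energy of activation holds more than the electronic barrier: the changes in zero-point energy and thermal enthalpy, and the entropy change times minus the temperature. This step's barrier: 12.0 kcal/mol in electronic energy, 22.7 kcal/mol in free energy; the correction is +10.7 kcal/mol. Two molecules become one unit at the saddle point, so free motion turns into vibration: the entropy term alone comes to +12.2 kcal/mol. 38 steps of the class are counted: their median correction is +9.3 kcal/mol, and four of five run from +7.8 kcal/mol to +10.6 kcal/mol; this step's correction lies over that range. With 9.3 kcal/mol added, the electronic barrier met the barrier in free energy within 1.5 kcal/mol in at least four of five counted steps; the same serves for a further step of the class. On this step the rule predicts 21.3 kcal/mol, the calculation finds 22.7 kcal/mol, 1.4 kcal/mol away, inside the margin; the margin is the greater distance from the median to an end of the range, so a step past the end nearer the median may still fall inside it.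

How often such an estimate holds was counted on some computed cases of the class; for further cases it may hold less often.

This step's electronic barrier is better taken from ωB97M-V/def2-TZVP, which on the same geometries gives 22.3 kcal/mol.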